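I begin with what the forecaster could see. It saw the structures, the bonds that change, the level and the medium. It saw no number from the calculation: no energy, no length, no charge. So I put the same drawing in front of me. The reaction as drawn is `[H]/N=N\[CH:4]=[N:1]\[H].C[CH:7]([CH3:8])[CH3:9]>>C[CH:7]=[CH2:8].[H]/N=N\[CH:4]([NH2:1])[CH3:9]`. Partner A is `C[CH:7]([CH3:8])[CH3:9]`, which bears H8, C7, C8 and C9, and partner B is `[H]/N=N\[CH:4]=[N:1]\[H]`, which bears N1 and C4.

I read the labels one at a time. C7 is the central carbon of partner A. It carries three methyl carbons, and two of them are labelled: C8 and C9. H8 is one hydrogen on C8. In partner B, C4 is joined to N1 by a double bond, and C4 also carries a chain of two nitrogens. What must happen? C9 leaves C7 and ends on C4. H8 leaves C8 and ends on N1. So C9-C4 forms and H8-N1 forms. C7-C9 breaks and C8-H8 breaks. C7-C8 rises to a double bond. C4-N1 drops to a single bond. Two bonds form, two break, and the reacting atoms form a ring of six atoms.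

Now the forecaster's line of thought. The forecaster reasoned that a hydrogen could sit between two heavy centres at small cost. It reasoned that a methyl group would be much harder to share. The forecaster pictured a carbon in flight between C7 and C4 with both of its partner bonds stretched. It expected the rest of the ring to distort to allow this. It concluded that this methyl migration would cost more than a hydrogen-only ene step. It expected a barrier above the usual range for thermal pericyclic reactions. The forecaster expected C8-H8 to be stretched beyond its normal length and H8-N1 to be on the way to its final length. The forecaster judged that both transferring groups would be about midway across. It concluded that the transition state would be central.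

Now the calculation. I take one question at a time. I need a convention before any energy. Barriers are counted from the separated molecules; unless something else is named they are given in electronic energy, in the gas phase, at ωB97M-V/def2-TZVP//B3LYP-D3(BJ)/def2-SVP.

How many stages does the path have? The path runs in one stage. What separates the two sides? I find a reaction energy of 1.0 kcal/mol in electronic energy between the separate, relaxed molecules of the two sides at ωB97M-V/def2-TZVP//B3LYP-D3(BJ)/def2-SVP in the gas phase.

What does the climb consist of? I split the transition state into its two distorted partners and the interaction between them. The 96.7 kcal/mol of electronic energy to distort partner A, the 7.8 kcal/mol of electronic energy to distort partner B and the electronic interaction energy of -17.9 kcal/mol between them add up to the barrier of 86.6 kcal/mol in electronic energy above the separated molecules at B3LYP-D3(BJ)/def2-SVP in the gas phase.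

Now the height itself. Keeping the structures of the saddle point and of the minima on both sides as B3LYP-D3(BJ)/def2-SVP gave them, the barrier in electronic energy above the separated molecules in the gas phase is 86.6 kcal/mol at B3LYP-D3(BJ)/def2-SVP, 95.0 kcal/mol at M06-2X/def2-TZVP and 97.4 kcal/mol at ωB97M-V/def2-TZVP. The blind forecast of 68.0 kcal/mol for the barrier in electronic energy above the separated molecules at ωB97M-V/def2-TZVP//B3LYP-D3(BJ)/def2-SVP in the gas phase lies 29.4 kcal/mol under the calculated value.

Next the orbitals. Which pairing of occupied and empty orbitals lies closer? The gap from the HOMO of partner A to the LUMO of partner B at B3LYP-D3(BJ)/def2-SVP, 6.2 eV, is smaller than the gap from the HOMO of partner B to the LUMO of partner A at B3LYP-D3(BJ)/def2-SVP, 8.1 eV.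

Now the hydrogen in transit. I look at the bond it leaves. I find C8-H8 at 1.10 Å at the reactant end of the path. I then find C8-H8 at 1.28 Å at the transition state. The forecast of 1.38 Å for C8-H8 is 0.10 Å longer than the calculated value and counts as a hit.

On to the bond it makes. I find H8-N1 at 1.02 Å at the product end of the path. I then find H8-N1 at 1.38 Å at the transition state. The forecast of 1.30 Å for H8-N1 is 0.08 Å shorter than the calculated value and counts as a hit.

Then the methyl carbon. Take the old carbon-carbon bond. I find C7-C9 at 1.53 Å at the reactant end of the path. I then find C7-C9 at 2.36 Å at the transition state. Take the new one. I find C9-C4 at 1.52 Å at the product end of the path. I then find C9-C4 at 2.27 Å at the transition state.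

I need a measure for the bonds and the charge. By bond order is meant the Wiberg bond order in the IAO basis, by charge the IAO charge, at B3LYP-D3(BJ)/def2-SVP. Charge comes up for me now. Partner A has given up 0.16 e of charge at the transition state, and partner B has taken up 0.16 e of charge at the transition state.

How far has each bond come? I go through them in pairs. C9-C4 has made 37% of its change in bond order at the transition state, and H8-N1 has made 40% of its change in bond order. C7-C9 has made 59% of its change in bond order, and C8-H8 has made 46% of its change in bond order. The raw values go beside these. The bond order of C9-C4 at the transition state, 0.37, and that of H8-N1, 0.37, are about the same. The bond order of C7-C9 at the transition state, 0.42, is smaller than that of C8-H8, 0.53. The remaining pair comes as C7-C8 with a bond order of 1.34 at the transition state and C4-N1 with a bond order of 1.50. Now all four at once. The four forming and breaking bonds have made 45% of their change in bond order on average. I also note a synchronicity of 0.90 at the transition state. The blind forecast that the transition state would be central holds: this is a central transition state.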